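`CC(C)(C)[C:5]([C:4](C)=[CH2:2])=[N+:9]=[N-:6]`

A tert-butyl group sits on C5 and a methyl group on C4 in the step `CC(C)(C)[C:5]([C:4](C)=[CH2:2])=[N+:9]=[N-:6]>>CC(C)(C)[C:5]1=[C:4](C)[CH2:2][N:6]=[N:9]1`. As drawn, from left to right, this step is a 1,5-electrocyclisation of a vinyldiazo compound to a 3H-pyrazole. The reactant is an open chain. C5 bears the diazo unit, with N9 bonded directly to C5 and N6 at the far end of that unit. N9 carries a formal positive charge and N6 a formal negative charge. C4 stands between C5 and C2, joined to C5 by a single bond and to C2 by a double bond. C2 is a methylene end, with two hydrogens and no other substituent, and N6 bears no substituent at all, so both ends of the chain are open to each other. The product has a five-membered ring of three carbons and two nitrogens, and it carries no formal charges. C2-N6 is the new bond, joining the methylene end to the terminal nitrogen, and it is the one bond that forms; no bond breaks as drawn. The remaining changes are changes of bond type within the chain. C2-C4 drops to a single bond, which leaves C2 as the ring methylene. C4-C5 rises to a double bond, and C5-N9 drops to a single bond. Electronic energies in the gas phase are used throughout; reaction energies are differences between the reactant and the product, each at its lowest located minimum; both levels are run on one set of geometries, from B3LYP-D3(BJ)/def2-SVP. From M06-2X/def2-TZVP to ωB97M-V/def2-TZVP this step's reaction energy goes from -16.0 kcal/mol to -19.4 kcal/mol: the reaction energy shifts by -3.4 kcal/mol. Over 97 counted steps of this class, the median shift is -3.8 kcal/mol, with eight of ten between -4.5 kcal/mol and -3.5 kcal/mol; among those counted, this step lies over that span. As to a further step of the class, the estimate of the reaction energy at ωB97M-V/def2-TZVP is the value at M06-2X/def2-TZVP less 3.8 kcal/mol, with a margin of 0.7 kcal/mol, that span's farthest reach from its median; the margin tells how well the one level can stand in for the other in this class, not how accurate either is. Applied to this step, the rule turns -16.0 kcal/mol into -19.8 kcal/mol (less 3.8 kcal/mol); the value computed at ωB97M-V/def2-TZVP is -19.4 kcal/mol, 0.4 kcal/mol away, inside the margin; a step beyond the span's end nearer the median can still lie inside the margin, which is the span's longer side.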